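`CC[C@:9](CC(=O)C(F)(F)F)([CH2:7]C)[Se@:6](C)=[O:8]`

Notes for later. The ring to keep in view has five atoms: H7, C7, C9, Se6 and O8. H7 sits on C7, C7 is joined to C9, C9 to Se6, Se6 to O8, and the ring closes between O8 and H7. The reaction as drawn is `CC[C@:9](CC(=O)C(F)(F)F)([CH2:7]C)[Se@:6](C)=[O:8]>>CC/[C:9](CC(=O)C(F)(F)F)=[CH:7]/C.C[Se:6][OH:8]`. The step drawn here, read from left to right, is a selenoxide syn elimination.

Reading the left side: C9 carries four groups, namely an ethyl group, a methylene leading to the ketone with its trifluoromethyl group, C7 and Se6. C7 is the methylene of a second ethyl group and holds H7. Se6 carries a methyl group and O8. Reading across to the right side: H7-O8 forms, while H7-C7 and C9-Se6 break. C7-C9 rises to a double bond and Se6-O8 drops to a single bond. The alkene keeps the ketone chain, and the methyl group, Se6, O8 and H7 leave as one separate molecule.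

Two things stay open from the drawing alone: where the top of the path lies and how the bonds change relative to one another. Two conventions to pin down for what comes next: how energies are counted and what a bond order means. The level is B3LYP-D3(BJ)/def2-SVP in the gas phase, the energies are given in electronic energy and a barrier is counted from the minimum at the reactant end of the path, unless something else is named. The bond orders are of Wiberg's kind, in the IAO basis and the charges are IAO charges.

Look at H7 between C7 and O8, and at C9-Se6: at 3% of the stretch of the path in which the bonds change, the electronic energy at B3LYP-D3(BJ)/def2-SVP in the gas phase is 2.8 kcal/mol above the minimum at the reactant end of the path, with H7-O8 at 1.99 Å (bond order 0.06), H7-C7 at 1.11 Å (0.88), C9-Se6 at 2.18 Å (0.73). The path runs in one stage.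

Where does the transition state lie? The transition state is reached at 50% of the stretch of the path in which the bonds change. The climb to it comes out as a barrier of 15.0 kcal/mol in electronic energy above the minimum at the reactant end of the path at B3LYP-D3(BJ)/def2-SVP in the gas phase. Beside it stands a barrier of 23.0 kcal/mol in electronic energy above the minimum at the reactant end of the path at ωB97M-V/def2-TZVP//B3LYP-D3(BJ)/def2-SVP in the gas phase.

How far have the three forming and breaking bonds come at that saddle point? Early or late is judged here by the bond orders: on average the three forming and breaking bonds have come 47% of their way at the transition state (early under 40%, late over 60%), which makes it central; the place on the way, in per cent of the stretch, is a second measure.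

Do H7-C7 and H7-O8 change together or one after the other? Along the path H7-C7 and H7-O8 change together. And which of the two has come further at the transition state? At the transition state, H7-C7 and H7-O8 are about equally far along.

Then back to H7 between O8 and C7, and to C9-Se6: at 99% of the stretch of the path in which the bonds change, the electronic energy at B3LYP-D3(BJ)/def2-SVP in the gas phase is 2.0 kcal/mol below the minimum at the reactant end of the path, with H7-O8 at 0.98 Å (bond order 0.82), H7-C7 at 1.99 Å (0.05), C9-Se6 at 2.94 Å (0.06). The path goes on beyond the point at 99% of that stretch: the energy there is still 5.8 kcal/mol above the minimum at the product end of the path. The step comes with a -7.8 kcal/mol reaction energy in electronic energy between the minima at the two ends of the path at B3LYP-D3(BJ)/def2-SVP in the gas phase.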